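In `CC[C:7]1=[CH:6][CH:8]=[CH:1][C@@H:5]1[B:4](C)C>>CC[C:7]1=[CH:5][C@@H:1]([B:4](C)C)[CH:8]=[CH:6]1`, B4-C1 forms and B4-C5 breaks. As drawn, from left to right, this step is a [1,5]-sigmatropic shift of a boryl group around a cyclopentadiene ring.

What is the reactant? It is a ring of five carbons, running C5, C7, C6, C8, C1 and back to C5. As drawn, the ring holds two double bonds, C6-C7 and C1-C8, and C8-C6 is the single bond that joins them. C5 is the one saturated ring carbon, and it is a stereocentre as drawn.

What sits on the reacting atoms? C5 bears a hydrogen and the boron B4, and B4 carries two methyl groups. C7 bears an ethyl group. C6, C8 and C1 each bear one hydrogen.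

Where does the boron end up? C5 has two ring neighbours. C1 is the neighbour that bears a hydrogen, and C7 is the neighbour that bears the ethyl group. B4 ends up on C1, and it keeps both methyl groups.

What becomes of the ring bonds? Four of them change their order. C5-C7 rises to a double bond. C8-C6 rises to a double bond. C1-C8 drops to a single bond. C6-C7 drops to a single bond.

What is new in the product? C1 is now the saturated ring carbon and the stereocentre, and it bears a hydrogen and the boron with its methyl groups. C5 bears one hydrogen and stands in a double bond to C7. C5 also lies between C1 and the ethyl-bearing C7.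

Both barriers are electronic energies in the gas phase, counted from the reactant at its lowest located minimum, on geometries from B3LYP-D3(BJ)/def2-SVP. At B3LYP-D3(BJ)/def2-SVP this step's barrier is 3.6 kcal/mol, at B3LYP-D3(BJ)/def2-TZVP 4.3 kcal/mol: a move by +0.7 kcal/mol. That move has a median of +0.7 kcal/mol in its class (38 steps computed alike) and runs from +0.3 kcal/mol to +0.9 kcal/mol in eight of ten: this step lies inside that span. Add the class's median to a barrier at B3LYP-D3(BJ)/def2-SVP: in eight of ten or more of these steps the sum lay within 0.4 kcal/mol of the barrier at B3LYP-D3(BJ)/def2-TZVP; on a next step of the class allow for as much. For this step the sum is 4.3 kcal/mol and the barrier at B3LYP-D3(BJ)/def2-TZVP 4.3 kcal/mol: 0.0 kcal/mol apart, within the allowance; with nothing added the two barriers lie 0.7 kcal/mol apart; this step is one of the 38 steps counted.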